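The question is which bonds change in the step `C[N-:4][N+:7]#[C:5]C(F)(F)F.C[CH:3]=[CH2:2]>>C[N:4]1[N:7]=[C:5](C(F)(F)F)[C@@H:3](C)[CH2:2]1` and how high the barrier of that step is.

The ring of atoms in which the bonds change is, at the saddle point, a ring of five atoms: N4, N7, C5, C3 and C2. Three of these atoms come from `C[N-:4][N+:7]#[C:5]C(F)(F)F`, where they form a chain. N4 bears a methyl group and a formal negative charge, N7 bears a formal positive charge, and C5 bears the trifluoromethyl group. A single bond joins N4 to N7, and a triple bond joins N7 to C5. The other two atoms come from `[CH2:2]=[CH:3]C`, where a double bond joins C3, which bears the methyl group, to C2, the methylene end.

Reading the drawn product `C[C@H:3]1[CH2:2][N:4](C)[N:7]=[C:5]1C(F)(F)F` forward from these atoms, C5 is now bonded to C3 and N4 to C2, so the two alkene carbons bridge the ends of the chain. Two bonds form: C5-C3 and N4-C2. C5-N7 drops to a double bond, and C3-C2 drops to a single bond. N4-N7 is drawn as a single bond on both sides of the arrow. The formal charges on N4 and N7 are gone, and the product is drawn neutral. The methyl group on C3 and the trifluoromethyl group on C5 stand on neighbouring ring atoms, and C2 lies between C3 and N4. C3 now holds four different groups, namely hydrogen, methyl, C2 and C5, and the product is drawn as one enantiomer at that centre.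

All of these changes run through one saddle point, which links the complex of the two partners to the product. The height of that saddle point is the number the question asks for.

Each number in a solvent rests on single points at the gas-phase geometries, in electronic energy at B3LYP-D3(BJ)/def2-SVP, and is set against the gas phase; the barrier is counted from the complex of the two partners; up to 0.5 kcal/mol counts as about the same. For this step the calculation finds a barrier of 8.0 kcal/mol in the gas phase. The methyl groups on N4 and C3 and the trifluoromethyl group on C5 stay on the atoms that bear them as drawn. For acetonitrile, the conductor-like model raises the barrier by 1.3 kcal/mol; SMD raises it by 1.6 kcal/mol. For toluene, the conductor-like model raises the barrier by 0.7 kcal/mol; SMD raises it by 1.0 kcal/mol. In the conductor-like model the barrier comes out 0.6 kcal/mol higher in acetonitrile than in toluene. Charges are IAO charges. The labelled atoms are N4, N7 and C5 of the chain and C3 and C2 of the alkene; at them C5-C3 and N4-C2 form, C5-N7 drops to a double bond and C3-C2 drops to a single bond. The labelled atoms bear 0.18 e less charge, whatever its sign, at the transition state than at the reactant end of the path. In every 100 steps computed alike whose labelled atoms bear over 0.10 e less charge, signs aside, at the transition state, acetonitrile in the conductor-like model lowers the barrier in 31, raises it in 34 and leaves it about the same in 35: this step belongs to the 34 with the higher barrier; in SMD acetonitrile raises this step's barrier.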